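The first look goes to the two structures: `[C@H]1(OC([C@](C(C)=O)([C@@H]1C)C/[CH:6]=[C:8](/C)[O:5][CH2:9][CH:3]=[CH2:7])=O)OC(=O)C>>CC(O[C@H]1[C@@H](C)[C@@](C(=O)C)(C(O1)=O)C[C@@H:6]([C:8](C)=[O:5])[CH2:7][CH:3]=[CH2:9])=O`. The forecaster thought of one concerted event with a single transition state. What happens here is a Claisen shift of an allyl enol ether. In the drawing of the reactant, C9 stands on O5 and a terminal double bond joins C3 and C7. O5 stands on C8, which carries a methyl group and a double bond to C6. C6 is joined by a methylene group to the quaternary carbon of a lactone. The five-membered lactone ring carries an acetyl group on that quaternary carbon, a methyl group on the neighbouring carbon and an acetate on the carbon next to the ring oxygen. In the product C7-C6 is a new bond and C9-O5 is lost. O5-C8 rises to a double bond, C8-C6 turns into a single bond, C3-C9 turns into a double bond and C7-C3 falls to a single bond.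

The forecaster reasoned from the parent system without substituents and its electronic barrier. It thought that the methyl group on C8 would lower that barrier by a small amount. The chain on C6 was thought to add some donation and a mild cost at the forming bond. The forecaster judged the lactone, acetyl and acetate groups to have only a slight inductive effect because they were not directly conjugated with the reacting atoms. All this should put the barrier slightly below the parent value. The forecaster pictured a dissociative transition state. It reasoned that the methyl group on C8 would help to stretch C9-O5. It expected C7-C6 to be long, given the substitution at C6 and the dissociative character of the structure.

The source of both energies and geometries is OrbMol v2, a neural network potential. The measure is gas-phase electronic energy, from the minimum at the start of the path. For this reactant the calculation returns a barrier of 28.4 kcal/mol. The blind guess of 28.0 kcal/mol for the barrier lies 0.4 kcal/mol under the calculated value. The energy balance of the step is a -19.8 kcal/mol reaction energy, from start to end of the path. One initial conformer stands behind the barrier.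

Now the bonds themselves. The Wiberg bond orders come from GFN2-xTB. The saddle point has C7-C6 with a bond order of 0.32 at the saddle point and C9-O5 with a bond order of 0.44. In the enol ether part it has C8-C6 with a bond order of 1.45 and O5-C8 with a bond order of 1.36. In the allyl part it has C3-C9 with a bond order of 1.38 and C7-C3 with a bond order of 1.55.

The lengths come next. The reactant shows C9-O5 measuring 1.43 Å at the reactant end, and the saddle point shows C9-O5 of length 1.90 Å in the transition structure. The forecast of 1.95 Å for C9-O5 is 0.05 Å longer than the calculated value. The product shows C7-C6 measuring 1.55 Å at the path's end, and the saddle point shows C7-C6 of length 2.25 Å at the transition state. The guess of 2.30 Å for C7-C6 is 0.05 Å longer than the calculated value. The potential approximates ωB97M-V/def2-TZVPD. To agree with DFT on steps of this kind, the energy of the saddle point was lowered by three tenths of a kcal/mol.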